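`C[Si](C)(C)[N:7]=[N+:5]=[N-:9].C/[CH:8]=[CH:4]\OC(F)(F)F`

One group swapped, nothing else: the trimethylsilyl on N7 of the azide gives way to a 3-fluorophenyl. The trimethylsilyl member is drawn as `C[Si](C)(C)[N:7]=[N+:5]=[N-:9].C/[CH:8]=[CH:4]\OC(F)(F)F>>C[Si](C)(C)[N:7]1[N:5]=[N:9][C@H:4](OC(F)(F)F)[C@@H:8]1C`, and the 3-fluorophenyl member as `Fc1cccc([N:7]=[N+:5]=[N-:9])c1.C/[CH:8]=[CH:4]\OC(F)(F)F>>C[C@H:8]1[N:7](c2cccc(F)c2)[N:5]=[N:9][C@H:4]1OC(F)(F)F`. Both use the same partner, `C/[CH:8]=[CH:4]\OC(F)(F)F`, with the methyl on C8 and the trifluoromethoxy group on C4.

Reading the drawings: N7-C8 forms, N9-C4 forms, C8-C4 drops to a single bond, N7-N5 drops to a single bond, and a ring of five atoms closes. The varied group therefore sits directly on an atom that gains a bond. Open for now: what does the swap do to the barrier? And what happens at each of the two new bonds, the one on the substituted nitrogen and the one at the far end of the azide?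

Barrier comes up first, and for the conventions: the level is ωB97M-V/def2-TZVP//B3LYP-D3(BJ)/def2-SVP in the gas phase, the energies are given in electronic energy and a barrier is counted from the complex of the two partners, unless something else is named. On the swap itself, going from the trimethylsilyl member to the 3-fluorophenyl member lowers the barrier in electronic energy above the complex of the two partners at ωB97M-V/def2-TZVP//B3LYP-D3(BJ)/def2-SVP in the gas phase by 2.5 kcal/mol, from 30.4 kcal/mol to 27.9 kcal/mol.

Now the two transition states. Note for the numbers below: the charges are IAO charges and the bond orders are of Wiberg's kind, in the IAO basis, at B3LYP-D3(BJ)/def2-SVP. As for their place on the path, the transition state is early in both members.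

The group stands on N7. The bond to ask about next is N7-C8. How far has it come in each member? In the calculation, N7-C8 has covered 38% of the way to its product bond order at the transition state of the trimethylsilyl member, and N7-C8 has covered 33% of the way to its product bond order at the transition state of the 3-fluorophenyl member.

Then the bond at the other terminal nitrogen. Inside the silicon-bearing reaction, at the transition state of the trimethylsilyl member, N9-C4 and N7-C8 are about equally far along. Across the pair, the two members are about the same in the share of its change in bond order that N9-C4 has made and the charge on C8, all at the transition state.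

What about charge on the reacting atoms? Start at the atom that carries the group: the charge on N7 at the transition state of the trimethylsilyl member, -0.44 e, is more negative than that at the transition state of the 3-fluorophenyl member, -0.19 e. At the other end of the azide, the charge on N9 at the transition state of the trimethylsilyl member, -0.18 e, is more negative than that at the transition state of the 3-fluorophenyl member, -0.15 e. The carbon partner of that nitrogen gives C4 with a charge of 0.01 e at the transition state of the trimethylsilyl member, next to C4 with a charge of 0.03 e at the transition state of the 3-fluorophenyl member.

Where does the step end, once the ring is closed? Here the reaction energy in electronic energy between the minima at the two ends of the path at ωB97M-V/def2-TZVP//B3LYP-D3(BJ)/def2-SVP in the gas phase for the 3-fluorophenyl member, -23.5 kcal/mol, is lower than that for the trimethylsilyl member, -19.2 kcal/mol.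

One last pair of barriers to keep on file, from the method used for the geometries. The silicon-bearing reaction shows a 27.0 kcal/mol barrier in electronic energy above the complex of the two partners at B3LYP-D3(BJ)/def2-SVP in the gas phase for the trimethylsilyl member. Its partner reaction shows a 23.8 kcal/mol barrier in electronic energy above the complex of the two partners at B3LYP-D3(BJ)/def2-SVP in the gas phase for the 3-fluorophenyl member.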